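What has to happen to the bonds in `C[C@@H:1]1[CH:9]=[C:2](C(F)(F)F)[CH2:7][C:8]1=[O:3]>>C/[CH:1]=[CH:9]\[C:2](C(F)(F)F)=[CH2:7].[C-:8]#[O+:3]`, and how high is the barrier for it?

Start with the bonds that have to go: C1-C8 and C7-C8 break, and those are the only two bonds that break. No bond forms between atoms that were apart. The other four changes are changes of order among atoms already joined.

Now read the ring. The reactant `C[C@@H:1]1[CH:9]=[C:2](C(F)(F)F)[CH2:7][C:8]1=[O:3]` is a five-membered ring of C1, C9, C2, C7 and C8. C8 is the carbonyl carbon, with O3 on it. C1 stands next to C8 and C9, bears a methyl group and one hydrogen, and is a stereocentre. C9 carries one hydrogen and is joined by the ring's double bond to C2, which bears the trifluoromethyl group. C7 is a methylene group between C2 and C8. So the carbonyl carbon has C1 on one side and C7 on the other, and the ring's double bond is the C9-C2 bond, one atom away from C8 in each direction.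

Take away C1-C8 and C7-C8, and C8 keeps O3 alone: the pair leaves as carbon monoxide, `[C-:8]#[O+:3]`, where C8-O3, double in the ketone, is drawn triple. What remains of the ring is an open chain of four carbons, C1, C9, C2 and C7. In that chain C1-C9 rises to a double bond, C2-C7 rises to a double bond, and C9-C2 drops to a single bond. The result is the diene `[CH2:7]=[C:2](/[CH:9]=[CH:1]\C)C(F)(F)F`. The trifluoromethyl group stays on C2, the methyl group stays on C1, and C7 is now a methylene end. C1 is a stereocentre on the left of the arrow and an alkene carbon on the right, drawn with the methyl group and C2 cis across C1-C9.

That leaves your second question: how high is the climb to the saddle point?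

No structure was relaxed in a solvent: each number there rests on single points at the gas-phase geometries and is set against the gas phase; energies are electronic, at B3LYP-D3(BJ)/def2-SVP, the barrier counted from the minimum at the reactant end of the path; 0.5 kcal/mol or less counts as about the same. For this loss of carbon monoxide the calculation gives a barrier of 56.6 kcal/mol in the gas phase. Acetonitrile raises the barrier by 1.8 kcal/mol in the conductor-like model and raises it by 3.1 kcal/mol in SMD. Toluene raises the barrier by 1.0 kcal/mol in the conductor-like model and raises it by 2.4 kcal/mol in SMD. Acetonitrile leaves the barrier 0.8 kcal/mol above where toluene leaves it, both in the conductor-like model. By charge is meant the IAO charge. The labelled atoms are the five ring atoms C1, C9, C2, C7 and C8 plus the carbonyl oxygen O3, and at them C1-C8 and C7-C8 break and C1-C9, C2-C7, C8-O3 and C9-C2 change order. The labelled atoms bear 0.40 e less charge, whatever its sign, at the transition state than at the reactant end of the path. Of every 100 steps computed alike whose labelled atoms bear over 0.10 e less charge, signs aside, at the transition state, acetonitrile in the conductor-like model lowers the barrier in 31, leaves it about the same in 36 and raises it in 33: this step is one of the 33 with the higher barrier; in SMD acetonitrile raises this step's barrier.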